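Let us put the step on the board: `CC(=O)[CH:5]=[N+:1]=[N-:7].O=S(=O)(c1ccc(Cl)cc1)[C:4]#[N:6]>>CC(=O)[C@@H:5]1[N:1]=[N:7][N:6]=[C:4]1S(=O)(=O)c1ccc(Cl)cc1`. C5 carries an acetyl group and one hydrogen, and it is bonded to N1, which stands between C5 and the terminal N7. C4, on the other partner, carries a sulfonyl group with a chlorophenyl ring on the sulfur, and it is triply bonded to N6. In the product, C5-C4 and N7-N6 are new bonds, and a ring of five atoms has closed. C5-N1 drops to a single bond, and C4-N6 is drawn triple on the left and double on the right. As drawn, from left to right, this step is a 1,3-dipolar cycloaddition of a diazo compound to a nitrile.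

Now, one saddle point lies between these two sides. What do we mean when we say "the barrier" of this step? How high is it in each kind of energy, and what happens to that height when we change the level of theory or add a continuum solvent? We need to fix a convention before we write anything down. Energies are given in electronic energy at ωB97M-V/def2-TZVP//B3LYP-D3(BJ)/def2-SVP in the gas phase, unless something else is named, and a barrier is counted from the separated molecules. In the optimised saddle point the reacting atoms form a ring of five atoms, and the form is s-cis: the oxygen of the carbonyl group stands on the same side of its bond to C5 as the double bond C5-N1. On this convention, the step has a 13.3 kcal/mol barrier in electronic energy above the separated molecules at ωB97M-V/def2-TZVP//B3LYP-D3(BJ)/def2-SVP in the gas phase.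

Let us walk along the kinds of energy, beginning with the vibrations. Zero-point energy is the vibrational energy that a molecule retains in its lowest vibrational state. With that term in, the step shows a 14.4 kcal/mol barrier in electronic energy with zero-point energy above the separated molecules at ωB97M-V/def2-TZVP//B3LYP-D3(BJ)/def2-SVP in the gas phase. Enthalpy is next on the board, with a 13.9 kcal/mol barrier in enthalpy above the separated molecules at ωB97M-V/def2-TZVP//B3LYP-D3(BJ)/def2-SVP in the gas phase. Then we write the free energy, where the calculation places a 27.7 kcal/mol barrier in free energy (harmonic, 1 atm) above the separated molecules at ωB97M-V/def2-TZVP//B3LYP-D3(BJ)/def2-SVP in the gas phase. With the low modes treated after Grimme, we have a 28.7 kcal/mol barrier in free energy (low modes after Grimme, 1 atm) above the separated molecules at ωB97M-V/def2-TZVP//B3LYP-D3(BJ)/def2-SVP in the gas phase. The standard state is the remaining switch on this line. The harmonic entry becomes a 25.8 kcal/mol barrier in free energy (harmonic, 1 M) above the separated molecules at ωB97M-V/def2-TZVP//B3LYP-D3(BJ)/def2-SVP in the gas phase. The Grimme entry becomes a 26.8 kcal/mol barrier in free energy (low modes after Grimme, 1 M) above the separated molecules at ωB97M-V/def2-TZVP//B3LYP-D3(BJ)/def2-SVP in the gas phase.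

Now we keep the geometries and change only the method of the energy. The barrier in electronic energy above the separated molecules in the gas phase, always with the saddle point and the minima on both sides as optimised at B3LYP-D3(BJ)/def2-SVP, comes to 5.7 kcal/mol at B3LYP-D3(BJ)/def2-SVP, 12.7 kcal/mol at B3LYP-D3(BJ)/def2-TZVP, 11.1 kcal/mol at PBE0-D3(BJ)/def2-TZVP, 11.1 kcal/mol at ωB97X-D/6-311+G(d,p) and 13.3 kcal/mol at ωB97M-V/def2-TZVP. Let us take the shifts one at a time. Measured against the geometry's own level, going from B3LYP-D3(BJ)/def2-SVP to B3LYP-D3(BJ)/def2-TZVP//B3LYP-D3(BJ)/def2-SVP, in electronic energy in the gas phase, raises the barrier, counted from the separated molecules, by 7.0 kcal/mol. On the same footing, going from B3LYP-D3(BJ)/def2-SVP to PBE0-D3(BJ)/def2-TZVP//B3LYP-D3(BJ)/def2-SVP, in electronic energy in the gas phase, raises the barrier, counted from the separated molecules, by 5.4 kcal/mol. Likewise, going from B3LYP-D3(BJ)/def2-SVP to ωB97X-D/6-311+G(d,p)//B3LYP-D3(BJ)/def2-SVP, in electronic energy in the gas phase, raises the barrier, counted from the separated molecules, by 5.4 kcal/mol.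

What do the continuum solvents do to the barrier? We begin with acetonitrile. Here, going from the gas phase to a conductor-like polarizable continuum model of acetonitrile at B3LYP-D3(BJ)/def2-SVP, in electronic energy, moves the barrier, counted from the separated molecules, by 1.0 kcal/mol, which counts as about the same. In the second model, going from the gas phase to the SMD (solvation model based on density) continuum model of acetonitrile at B3LYP-D3(BJ)/def2-SVP, in electronic energy, moves the barrier, counted from the separated molecules, by 0.6 kcal/mol, which counts as about the same. Then we turn to toluene. For this solvent, going from the gas phase to a conductor-like polarizable continuum model of toluene at B3LYP-D3(BJ)/def2-SVP, in electronic energy, moves the barrier, counted from the separated molecules, by 0.6 kcal/mol, which counts as about the same. In its second model, going from the gas phase to the SMD (solvation model based on density) continuum model of toluene at B3LYP-D3(BJ)/def2-SVP, in electronic energy, moves the barrier, counted from the separated molecules, by 0.1 kcal/mol, which counts as about the same.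

And where does the step lead us, once the ring has closed? The path has a -3.6 kcal/mol reaction energy in electronic energy between the minima at the two ends of the path at B3LYP-D3(BJ)/def2-SVP in the gas phase. The step has a -7.5 kcal/mol reaction energy in electronic energy between the minima at the two ends of the path at ωB97M-V/def2-TZVP//B3LYP-D3(BJ)/def2-SVP in the gas phase.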